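Start with what is on the page: `CC(C)c1cc[c:7]([N+:5]#[C-:9])cc1>>CC(C)c1cc[c:7]([C:9]#[N:5])cc1`. On the left, C7 is a ring carbon that carries N5, and N5 carries the terminal C9. N5 bears a formal positive charge and C9 a formal negative one. An isopropyl group sits on the ring para to C7. On the right, C7 carries C9, C9 carries N5, and no formal charges remain. So C7-N5 breaks and C7-C9 forms. The step drawn here, read from left to right, is a rearrangement of an isocyanide to a nitrile.

The forecaster pictured the carbon-nitrogen unit pivoting about C7 through a tight bridged geometry. It reasoned that the barrier should come from that geometry and from reorganising the triple bond's electrons. The forecaster expected the isopropyl group to have a marginal effect on the barrier. It reasoned that C9 would become a normal nitrile carbon and that the charge separation would vanish. It expected the step to release energy for that reason. It thought conjugation with the ring would damp that release somewhat.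

What must be fixed before any number can mean something? Barriers are counted from the reactant at its lowest located minimum; unless something else is named they are given in electronic energy, in the gas phase, at ωB97M-V/def2-TZVP//B3LYP-D3(BJ)/def2-SVP. How high, then, is the saddle point? The calculation finds a barrier of 37.1 kcal/mol in electronic energy above the reactant at its lowest located minimum at ωB97M-V/def2-TZVP//B3LYP-D3(BJ)/def2-SVP in the gas phase. The blind forecast of 39.0 kcal/mol for the barrier in electronic energy above the reactant at its lowest located minimum at ωB97M-V/def2-TZVP//B3LYP-D3(BJ)/def2-SVP in the gas phase was 1.9 kcal/mol too high, which counts as a hit. And what separates the two ends of the step? Between them stands a reaction energy of -20.0 kcal/mol in electronic energy between the separate, relaxed molecules of the two sides at ωB97M-V/def2-TZVP//B3LYP-D3(BJ)/def2-SVP in the gas phase. The blind forecast of -22.0 kcal/mol for the reaction energy in electronic energy between the separate, relaxed molecules of the two sides at ωB97M-V/def2-TZVP//B3LYP-D3(BJ)/def2-SVP in the gas phase was 2.0 kcal/mol too low, which counts as a hit.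

Is the bare electronic figure the one to quote? Zero-point energy is the vibrational energy a molecule keeps even in its lowest vibrational state. With that term included, the saddle point sits at a barrier of 35.4 kcal/mol in electronic energy with zero-point energy above the reactant at its lowest located minimum at ωB97M-V/def2-TZVP//B3LYP-D3(BJ)/def2-SVP in the gas phase. What of enthalpy? Here one finds a barrier of 35.3 kcal/mol in enthalpy above the reactant at its lowest located minimum at ωB97M-V/def2-TZVP//B3LYP-D3(BJ)/def2-SVP in the gas phase. And free energy? The answer is a barrier of 35.6 kcal/mol in free energy (harmonic, 1 atm) above the reactant at its lowest located minimum at ωB97M-V/def2-TZVP//B3LYP-D3(BJ)/def2-SVP in the gas phase. The low modes are the next suspect, and with them comes a barrier of 35.5 kcal/mol in free energy (low modes after Grimme, 1 atm) above the reactant at its lowest located minimum at ωB97M-V/def2-TZVP//B3LYP-D3(BJ)/def2-SVP in the gas phase. The standard state remains to be checked, and there stands a barrier of 35.5 kcal/mol in free energy (low modes after Grimme, 1 M) above the reactant at its lowest located minimum at ωB97M-V/def2-TZVP//B3LYP-D3(BJ)/def2-SVP in the gas phase.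

Does the figure depend on the method applied to those structures? With the saddle point and the minima on both sides kept as optimised at B3LYP-D3(BJ)/def2-SVP, the barrier in electronic energy above the reactant at its lowest located minimum in the gas phase comes to 42.0 kcal/mol at B3LYP-D3(BJ)/def2-SVP, 38.8 kcal/mol at B3LYP-D3(BJ)/6-31G(d), 41.1 kcal/mol at PBE0-D3(BJ)/def2-SVP, 37.8 kcal/mol at PBE0-D3(BJ)/def2-TZVP and 37.1 kcal/mol at ωB97M-V/def2-TZVP. Each change can be read on its own. Set against B3LYP-D3(BJ)/def2-SVP, B3LYP-D3(BJ)/6-31G(d)//B3LYP-D3(BJ)/def2-SVP lowers the barrier, counted from the reactant at its lowest located minimum, by 3.2 kcal/mol, both in electronic energy in the gas phase. A second comparison runs the same way: set against B3LYP-D3(BJ)/def2-SVP, PBE0-D3(BJ)/def2-SVP//B3LYP-D3(BJ)/def2-SVP moves the barrier, counted from the reactant at its lowest located minimum, by 0.9 kcal/mol, which counts as about the same, both in electronic energy in the gas phase. The third is this: set against B3LYP-D3(BJ)/def2-SVP, PBE0-D3(BJ)/def2-TZVP//B3LYP-D3(BJ)/def2-SVP lowers the barrier, counted from the reactant at its lowest located minimum, by 4.2 kcal/mol, both in electronic energy in the gas phase.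

Does a surrounding continuum disturb the saddle point? Going from the gas phase to a conductor-like polarizable continuum model of acetonitrile at B3LYP-D3(BJ)/def2-SVP, in electronic energy, moves the barrier, counted from the reactant at its lowest located minimum, by 0.1 kcal/mol, which counts as about the same, and going from the gas phase to the SMD (solvation model based on density) continuum model of acetonitrile at B3LYP-D3(BJ)/def2-SVP, in electronic energy, moves the barrier, counted from the reactant at its lowest located minimum, by 0.7 kcal/mol, which counts as about the same. Going from the gas phase to a conductor-like polarizable continuum model of toluene at B3LYP-D3(BJ)/def2-SVP, in electronic energy, moves the barrier, counted from the reactant at its lowest located minimum, by 0.1 kcal/mol, which counts as about the same, and going from the gas phase to the SMD (solvation model based on density) continuum model of toluene at B3LYP-D3(BJ)/def2-SVP, in electronic energy, moves the barrier, counted from the reactant at its lowest located minimum, by 0.4 kcal/mol, which counts as about the same.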